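Question: how does the ring-forming step `N#C[C:3]#[N+:5][O-:6].CC[C:8](C(=O)OC)=[CH2:2]>>CC[C@:8]1(C(=O)OC)[O:6][N:5]=[C:3](C#N)[CH2:2]1` run, how far have the two new bonds come at the saddle point, and how high is the barrier?

Start from the drawn structures. Partner A is `N#C[C:3]#[N+:5][O-:6]`, which bears C3, N5 and O6, and partner B is `[CH2:2]=[C:8](CC)C(=O)OC`, which bears C2 and C8. In partner A a cyano group sits on C3, and C3 is joined through N5 to the terminal oxygen O6, which carries the formal negative charge next to a positive N5. In partner B the atom C2 is an unsubstituted methylene end, while C8 carries both an ethyl group and a methyl ester group. To reach the product `CC[C@@:8]1(C(=O)OC)[CH2:2][C:3](C#N)=[N:5][O:6]1`, C3-C2 forms and O6-C8 forms, so a ring of five atoms closes. C2-C8 drops to a single bond, and C3-N5 drops from a triple to a double bond.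

What would one expect from these structures alone? The forecaster reasoned that the cyano group pulls down the frontier orbitals of the dipole, so that the pairing with the ester-bearing alkene should not be strongly polarised in either direction. The barrier was expected in the usual range for this kind of addition, somewhat raised by the two groups on C8. The forecaster thought that either ester conformation would keep its conjugation. The forecaster argued that the methylene end is open and should carry the largest orbital coefficient of the alkene, so the carbon-carbon bond should be the more advanced of the two. The carbon-oxygen bond to the doubly substituted carbon was expected to be the longer contact.

Now the saddle point itself, where the reacting atoms form a ring of five atoms and the ester carbonyl group is s-cis to the reacting C2-C8 double bond. The optimised structure has 2.20 Å for C3-C2 and 2.48 Å for O6-C8 at the transition state. For the carbon-carbon contact, the forecast of 2.20 Å for C3-C2 is exactly the calculated value and counts as a hit. The forecast of 2.50 Å for O6-C8 is 0.02 Å longer than the calculated value and counts as a hit.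

How far have the bonds changed? To fix the terms, the charges are IAO charges and the bond orders are of Wiberg's kind, in the IAO basis, at B3LYP-D3(BJ)/def2-SVP. In the calculation, C3-C2 has made 29% of its change in bond order at the transition state, and O6-C8 has made 17% of its change in bond order. This is an early transition state, and the path has a single stage. Concerning the sequence over the whole path, along the path O6-C8 lags behind C3-C2. On the standing of the two bonds at the saddle point, the blind forecast that C3-C2 would be further along than O6-C8 at the transition state has the numbers leaning in its favour: they put C3-C2 ahead, though not by enough on every measure for a firm call.

Which partner passes electrons to the other? By the computed charges, partner A has taken up 0.06 e of charge at the transition state.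

How high is the climb? As a convention, energies are given in electronic energy at ωB97M-V/def2-TZVP//B3LYP-D3(BJ)/def2-SVP in the gas phase, unless something else is named, and a barrier is counted from the separated molecules. The calculation finds a 10.0 kcal/mol barrier in electronic energy above the separated molecules at ωB97M-V/def2-TZVP//B3LYP-D3(BJ)/def2-SVP in the gas phase. The step ends with a -52.1 kcal/mol reaction energy in electronic energy between the separate, relaxed molecules of the two sides at ωB97M-V/def2-TZVP//B3LYP-D3(BJ)/def2-SVP in the gas phase. As to the height, the blind forecast of 15.0 kcal/mol for the barrier in electronic energy above the separated molecules at ωB97M-V/def2-TZVP//B3LYP-D3(BJ)/def2-SVP in the gas phase lies 5.0 kcal/mol over the calculated value.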